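The bonds we have to account for stand in this drawing: `FC(F)(F)[C:10]1=[C:2](F)[C:4](=[O:5])[C:3](=[O:1])[O:8]1>>[O+:1]#[C-:3].FC(F)(F)[C:10](=[O:8])[C:2](F)=[C:4]=[O:5]`. Two bonds break here. O8-C3 breaks, and C3-C4 breaks. O8-C10 rises to a double bond. C4-C2 rises to a double bond. C2-C10 drops to a single bond. C3-O1 rises to a triple bond, and C3 and O1 leave as carbon monoxide. The ring of the reactant has five atoms, and it opens.

As drawn, from left to right, this step is a loss of carbon monoxide from a furan-2,3-dione to an alpha-oxoketene.

How high is the saddle point between these two ends? And when we say "the barrier", which number do we mean: which kind of energy, counted from which zero?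

We fix our convention: the level is ωB97M-V/def2-TZVP//B3LYP-D3(BJ)/def2-SVP in the gas phase and the energies are given in electronic energy, unless something else is named; a barrier is counted from the reactant at its lowest located minimum. On that convention the saddle point stands at a barrier in electronic energy above the reactant at its lowest located minimum at ωB97M-V/def2-TZVP//B3LYP-D3(BJ)/def2-SVP in the gas phase that comes to 28.1 kcal/mol.

Now we walk through the kinds of energy, one at a time. Next on the board comes a barrier in electronic energy with zero-point energy above the reactant at its lowest located minimum at ωB97M-V/def2-TZVP//B3LYP-D3(BJ)/def2-SVP in the gas phase that comes to 25.2 kcal/mol. Then we write a barrier in enthalpy above the reactant at its lowest located minimum at ωB97M-V/def2-TZVP//B3LYP-D3(BJ)/def2-SVP in the gas phase that comes to 26.0 kcal/mol. Our next line is a barrier in free energy (harmonic, 1 atm) above the reactant at its lowest located minimum at ωB97M-V/def2-TZVP//B3LYP-D3(BJ)/def2-SVP in the gas phase that comes to 24.2 kcal/mol. The low modes get their own treatment in the line below it, a barrier in free energy (low modes after Grimme, 1 atm) above the reactant at its lowest located minimum at ωB97M-V/def2-TZVP//B3LYP-D3(BJ)/def2-SVP in the gas phase that comes to 24.4 kcal/mol. As a shift, going from electronic energy to free energy (low modes after Grimme, 1 atm) at B3LYP-D3(BJ)/def2-SVP in the gas phase lowers the barrier, counted from the reactant at its lowest located minimum, by 3.7 kcal/mol.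

One more choice remains. The standard state is the reference concentration to which the free energy of a dissolved species is referred. On that footing we write a barrier in free energy (harmonic, 1 M) above the reactant at its lowest located minimum at ωB97M-V/def2-TZVP//B3LYP-D3(BJ)/def2-SVP in the gas phase that comes to 24.2 kcal/mol. With the low modes treated as before, our line is a barrier in free energy (low modes after Grimme, 1 M) above the reactant at its lowest located minimum at ωB97M-V/def2-TZVP//B3LYP-D3(BJ)/def2-SVP in the gas phase that comes to 24.4 kcal/mol.

Now the zero itself: from where do we count? All our lines so far start at the reactant at its lowest located minimum. The minimum at the reactant end of the path is a starting point of its own. From that second zero the calculation has a barrier in electronic energy above the minimum at the reactant end of the path at ωB97M-V/def2-TZVP//B3LYP-D3(BJ)/def2-SVP in the gas phase that comes to 28.1 kcal/mol.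

Where does the step lead? The step has a 16.0 kcal/mol reaction energy in electronic energy between the minima at the two ends of the path at ωB97M-V/def2-TZVP//B3LYP-D3(BJ)/def2-SVP in the gas phase. The step shows a 21.9 kcal/mol reaction energy in electronic energy between the minima at the two ends of the path at B3LYP-D3(BJ)/def2-SVP in the gas phase.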